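`C=C/[CH:2]=[N+:6](/C)[O-:4].FC[C:1]#[CH:8]>>C=C[C@H:2]1[N:6](C)[O:4][C:1](CF)=[CH:8]1`

`C=C/[CH:2]=[N+:6](/C)[O-:4].FC(F)(F)OC[C:1]#[CH:8]>>C=C[C@@H:2]1[N:6](C)[O:4][C:1](COC(F)(F)F)=[CH:8]1`

One class holds both reactions shown: taken from left to right as drawn, either one is a 1,3-dipolar cycloaddition of a nitrone to an alkyne.

Same in the fluoro member and the trifluoromethoxy member: the nitrone on the left-hand side, with a vinyl group on C2 and a methyl group on N6, next to an alkyne whose C8 end carries a hydrogen and whose C1 end carries a methylene. Each left-hand side is two separate molecules. Each right-hand side is one molecule, built on a five-membered ring of C2, N6, O4, C1 and C8.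

Two bonds form, the same two in both members: C2-C8 and O4-C1. C2-N6 is a double bond on the left and a single bond on the right. C8-C1 is a triple bond on the left and a double bond on the right. The formal plus on N6 and the formal minus on O4 are gone on the right.

Now the one changed group. The fluoro member has a fluorine atom on the methylene; the trifluoromethoxy member has a trifluoromethoxy group there, bonded through its oxygen. On both sides the methylene stands on C1, an atom whose bonds change, and the changed group stands one carbon away from C1. On the right C1 is a ring atom bonded to O4, and the methylene and the changed group stand outside the ring.

What is compared throughout is the electronic reaction energy in the gas phase; right-hand side less left-hand side, taken between the separate, relaxed molecules of the two sides: that is either member's reaction energy; at neither level is a structure relaxed again: reactants and products stand as optimised at B3LYP-D3(BJ)/def2-SVP; lower means more negative or less positive, and a lower member is named only where the two differ by more than 1.0 kcal/mol.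

The fluoro member's reaction energy at B3LYP-D3(BJ)/def2-SVP amounts to -44.9 kcal/mol, the trifluoromethoxy member's to -45.4 kcal/mol; neither is named as the lower, since 0.5 kcal/mol is too close to call.

At ωB97M-V/def2-TZVP the reaction energy of the fluoro member is -47.5 kcal/mol and that of the trifluoromethoxy member -48.7 kcal/mol: a difference of 1.2 kcal/mol, and the trifluoromethoxy member lies lower.

Run the trifluoromethoxy member's reaction forwards and the fluoro member's backwards, on paper: the energy of that exchange is the trifluoromethoxy member's reaction energy less the fluoro member's.

Between B3LYP-D3(BJ)/def2-SVP and ωB97M-V/def2-TZVP the shifts in reaction energy are -2.6 kcal/mol for the fluoro member, -3.3 kcal/mol for the trifluoromethoxy member; that takes the difference from -0.5 kcal/mol to -1.2 kcal/mol: a change of 0.7 kcal/mol.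

Within the class (293 counted pairs from 297 reactions), 0.7 kcal/mol is the median size of a difference's change, 0.9 kcal/mol that of a reaction energy's shift; in eight pairs out of ten the change is 1.9 kcal/mol or less; a lower member can be named at B3LYP-D3(BJ)/def2-SVP in 188 pairs: at ωB97M-V/def2-TZVP the same member is lower in 174, the other in none, and the call is too close in 14; the pairs counted for the class include this pair.

Given a further pair from this class, the difference at B3LYP-D3(BJ)/def2-SVP is kept as the estimate at ωB97M-V/def2-TZVP, with 1.9 kcal/mol either way covering eight cases out of ten; of the 188 ranked pairs the ranking survives in 174; for a single reaction energy the median shift is 0.9 kcal/mol: above a difference's 0.7 kcal/mol, yet under twice that; the accuracy of either level is not what these counts test.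

This pair: a change of 0.7 kcal/mol in the difference, within the 1.9 kcal/mol that covers eight pairs in ten; the call is too close at B3LYP-D3(BJ)/def2-SVP; at ωB97M-V/def2-TZVP the lower reaction energy belongs to the trifluoromethoxy member.

How often such an estimate holds was counted on some computed cases of the class; for further cases it may hold less often.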